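`NC(=O)[CH2:5]/[CH:7]=[CH:3]\[CH:9]=[CH:8]/[CH:4]=[CH2:1]>>NC(=O)/[CH:5]=[CH:7]/[CH:3]=[CH:9]\[CH:8]=[CH:4]/[CH3:1]`

`OC[CH2:5]/[CH:7]=[CH:3]\[CH:9]=[CH:8]/[CH:4]=[CH2:1]>>OC/[CH:5]=[CH:7]/[CH:3]=[CH:9]\[CH:8]=[CH:4]/[CH3:1]`

One class holds both reactions shown: taken from left to right as drawn, either one is a [1,7]-sigmatropic hydrogen shift.

The same seven-carbon chain runs through the carbamoyl member and the hydroxymethyl member, in the order C5, C7, C3, C9, C8, C4, C1, and the same atoms carry the change in both. On the left-hand side, C5 is a saturated carbon holding H5, and C1 is a methylene end. On the right-hand side, C1 is a methyl end holding the former H5, and C5 is a doubly bonded carbon. The H5-C5 bond is lost and the H5-C1 bond forms. Three single bonds, C5-C7, C3-C9 and C8-C4, each rise to a double bond. Three double bonds, C7-C3, C9-C8 and C4-C1, each drop to a single bond. One group is changed from member to member. In the carbamoyl member it is a carbon with a double bond to oxygen and a single bond to an amino nitrogen. In the hydroxymethyl member it is a methylene carbon bearing a hydroxyl oxygen. On both sides that group sits directly on C5, an atom whose bonds change, at the opposite end of the chain from C1.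

The same structures, those optimised at B3LYP-D3(BJ)/def2-SVP, are used at both levels; either member's reaction energy is a difference between the reactant and the product, each at its lowest located minimum: right-hand side less left-hand side; what is compared throughout is the electronic reaction energy in the gas phase; lower means further towards the negative; at 1.0 kcal/mol or less apart, two reaction energies are too close to call.

At B3LYP/def2-SVP, -6.4 kcal/mol is computed as the reaction energy of the carbamoyl member, -2.7 kcal/mol as that of the hydroxymethyl member; the difference comes to 3.7 kcal/mol, and the lower value belongs to the carbamoyl member.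

The carbamoyl member has a reaction energy of -5.1 kcal/mol at B3LYP-D3(BJ)/def2-SVP, the hydroxymethyl member one of -1.5 kcal/mol, so that the carbamoyl member lies 3.6 kcal/mol lower.

Subtracting the carbamoyl member's reaction energy from the hydroxymethyl member's gives the energy of a formal exchange: the hydroxymethyl member's reaction forwards, the carbamoyl member's backwards.

The shifts from B3LYP/def2-SVP to B3LYP-D3(BJ)/def2-SVP are +1.3 kcal/mol (the carbamoyl member) and +1.2 kcal/mol (the hydroxymethyl member); with its sign, the difference is +3.7 kcal/mol before and +3.6 kcal/mol after the change, 0.1 kcal/mol apart.

The count for this class covers 164 pairs built from 66 reactions: by size, reaction energies shift by 1.1 kcal/mol in the median and differences change by 0.3 kcal/mol; eight in ten differences change by no more than 0.7 kcal/mol; for the 92 pairs that can be ranked at B3LYP/def2-SVP, the ranking at B3LYP-D3(BJ)/def2-SVP is the same in 82, reversed in none and too close to call in 10; this pair is part of that count.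

Looking ahead to the next pair of this class, no correction is applied: the difference at B3LYP/def2-SVP is taken over at B3LYP-D3(BJ)/def2-SVP, and eight times out of ten that misses by 0.7 kcal/mol or less; the lower member stays the lower in 82 of 92 pairs that can be ranked; the 0.3 kcal/mol of a difference compares with 1.1 kcal/mol for a reaction energy on its own: at least double; what is measured is the change of level, not the error of either level.

In this pair the difference changes by 0.1 kcal/mol, within the rule's 0.7 kcal/mol; the carbamoyl member stays the lower member, at B3LYP/def2-SVP and at B3LYP-D3(BJ)/def2-SVP.

How often such an estimate holds was counted on some computed cases of the class; for further cases it may hold less often.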